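The forecaster had the structures, the list of bonds that change, the level and the medium. It had no number of the calculation. I start where it started. The reaction as drawn is `C[C:4](C)=[CH2:2].C[NH:5][CH2:6]C>>C/[N:5]=[CH:6]/C.C[CH:4](C)[CH3:2]`. Partner A is `C[CH2:6][NH:5]C`, which bears N5, C6, H6 and H5, and partner B is `[CH2:2]=[C:4](C)C`, which bears C2 and C4.

I read partner A. N5 carries H5, a methyl group and C6. C6 carries H6, a second hydrogen and a methyl group. I read partner B. C2 is the methylene end of the double bond. C4 carries two methyl groups. Now the changes. H6-C6 breaks and H5-N5 breaks. C4-H6 forms and C2-H5 forms. C6-N5 rises to a double bond and C4-C2 drops to a single bond. Two hydrogens leave partner A and both land on partner B. Partner A ends as an imine and partner B as an alkane. The reacting atoms make a ring of six atoms at the transition state: N5, C6, H6, C4, C2 and H5.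

What should such a step cost? The forecaster reasoned that two closed-shell neutral molecules must deform heavily for a double transfer. The forecaster thought that the new sigma bonds would repay that stretching only slowly. The forecaster concluded that the barrier should reflect this cost. What should the saddle point look like? The forecaster pictured H5 roughly midway in its transfer. The forecaster expected both bonds at H5 to be stretched there, and it reasoned that the forming C2-H5 would stay somewhat longer than the breaking H5-N5. The forecaster judged that the bond changes would run in synchrony and that the saddle point would lie central between the two ends.

I turn to the calculation. Energies come in here, and I fix their meaning. Unless something else is named, an energy here is an electronic energy at ωB97M-V/def2-TZVP on geometries from B3LYP-D3(BJ)/def2-SVP in the gas phase, and a barrier is counted from the separated molecules.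

How high is the climb? Keeping the structures of the saddle point and of the minima on both sides as B3LYP-D3(BJ)/def2-SVP gave them, the barrier in electronic energy above the separated molecules in the gas phase is 34.9 kcal/mol at B3LYP-D3(BJ)/def2-SVP, 43.5 kcal/mol at M06-2X/def2-TZVP and 44.0 kcal/mol at ωB97M-V/def2-TZVP. The blind forecast of 45.0 kcal/mol for the barrier in electronic energy above the separated molecules at ωB97M-V/def2-TZVP//B3LYP-D3(BJ)/def2-SVP in the gas phase was 1.0 kcal/mol too high, which counts as a hit.

Now the two ends of the step. For the step as a whole the calculation gives a -8.7 kcal/mol reaction energy in electronic energy between the separate, relaxed molecules of the two sides at ωB97M-V/def2-TZVP//B3LYP-D3(BJ)/def2-SVP in the gas phase.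

I go to the geometry of the ring and take H5 on the nitrogen side. Partner A brings H5-N5 at 1.02 Å at the reactant end of the path. The saddle point has H5-N5 at 1.26 Å at the transition state. The forecast of 1.30 Å for H5-N5 was 0.04 Å too long, which counts as a hit.

I follow H5 to the carbon side. The finished bond in the alkane has C2-H5 at 1.10 Å at the product end of the path. The optimised saddle point has C2-H5 at 1.41 Å at the transition state. The forecast of 1.45 Å for C2-H5 was 0.04 Å too long, which counts as a hit.

Now the other hydrogen. H6 crosses from C6 to C4. In partner A I find H6-C6 at 1.11 Å at the reactant end of the path. The alkane has C4-H6 at 1.11 Å at the product end of the path. At the saddle point the computed structure has H6-C6 at 1.37 Å at the transition state. C4-H6 at the transition state, 1.36 Å, is shorter than C2-H5, 1.41 Å.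

Lengths are settled. I switch to electrons. The bond orders are of Wiberg's kind, in the IAO basis and the charges are IAO charges, at B3LYP-D3(BJ)/def2-SVP.

The frontier orbitals come next. Partner A has the HOMO of partner A at -5.9 eV at B3LYP-D3(BJ)/def2-SVP and the LUMO of partner A at 1.5 eV at B3LYP-D3(BJ)/def2-SVP. Partner B has the HOMO of partner B at -6.7 eV at B3LYP-D3(BJ)/def2-SVP and the LUMO of partner B at 0.5 eV at B3LYP-D3(BJ)/def2-SVP. The gap from the HOMO of partner B to the LUMO of partner A at B3LYP-D3(BJ)/def2-SVP, 8.2 eV, is larger than the gap from the HOMO of partner A to the LUMO of partner B at B3LYP-D3(BJ)/def2-SVP, 6.4 eV.

Now the charge. Partner A has given up 0.14 e of charge at the transition state, and partner B has taken up 0.14 e of charge at the transition state. On the nitrogen I note a charge of -0.39 e on N5 at the reactant end of the path, beside a charge of -0.32 e on N5 at the transition state. On the methylene carbon I note a charge of -0.33 e on C2 at the reactant end of the path, beside a charge of -0.41 e on C2 at the transition state.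

What do the bonds themselves show? The two new bonds have a C4-H6 bond order of 0.47 and a C2-H5 bond order of 0.42. The two old bonds to hydrogen have an H6-C6 bond order of 0.46 and an H5-N5 bond order of 0.50. The carbon-nitrogen bond and the carbon-carbon bond of the ring have a C6-N5 bond order of 1.33 and a C4-C2 bond order of 1.29.

How many stages are there? The path runs in one stage. Along the path H6-C6 and H5-N5 change together, and along the path C4-H6 and C2-H5 change together. H5-N5 and C2-H5 are about equally far along at the transition state. On average the four forming and breaking bonds stand at 47% of their change in bond order at the transition state. For the ring as a whole I note a synchronicity of 0.96 at the transition state.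

The blind forecast that the transition state would be central holds: the saddle point is central.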